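`N#Cc1ccc([C:3]2=[CH:9][CH2:8][C:7](=O)[O:1][CH2:6]2)cc1`

A para-cyanophenyl group sits on C3, one end of the carbon-carbon double bond in the ring of the starting material. The cyano group stands on the benzene ring at the position opposite this link. C9, the other end of that double bond, carries one hydrogen. On its other side, C3 is bonded to C6, a methylene carbon that links C3 to the ring oxygen O1. C9 is bonded to C8, a second methylene carbon, and C8 is bonded to C7, the carbonyl carbon of an ester group. C7 holds O1 and also the carbonyl oxygen, which has no label.

The starting material, `N#Cc1ccc(C2=CCC(=O)OC2)cc1`, is therefore a cyclic ester: a six-membered ring of five carbons and one oxygen, with the aryl group as its one substituent. With the reacting atoms labelled, it is `N#Cc1ccc([C:3]2=[CH:9][CH2:8][C:7](=O)[O:1][CH2:6]2)cc1`.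

The whole change as drawn is `N#Cc1ccc([C:3]2=[CH:9][CH2:8][C:7](=O)[O:1][CH2:6]2)cc1>>N#Cc1ccc([C:3]([CH:9]=[CH2:8])=[CH2:6])cc1.O=[C:7]=[O:1]`. The ring opens at two single bonds: C8-C7 breaks and C6-O1 breaks. C7 leaves with both of its oxygens, and O1-C7 rises to a double bond. This fragment is carbon dioxide, `O=C=O`.

The four carbons left behind form an open chain running C6, C3, C9, C8. In that chain, C3-C6 and C8-C9 each rise to a double bond, and C9-C3 drops to a single bond. The product is the diene `[CH2:8]=[CH:9][C:3](=[CH2:6])c1ccc(C#N)cc1`. C6 and C8 are its two methylene ends, and each keeps its two hydrogens. C9 is an inner carbon and keeps its one hydrogen. The para-cyanophenyl group stays on C3, the other inner carbon, and the cyano group stays on the benzene ring, at the position opposite C3.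

For this reaction's class there is a card, counted over 34 reactions that we computed ourselves; as drawn, each is a retro-hetero-Diels-Alder loss of carbon dioxide from a 3,6-dihydro-2-pyranone to a diene, and each has a path that joins its two ends; all of them start from a 3,6-dihydro-2-pyranone with a group at position 5. At ωB97M-V/def2-TZVP//B3LYP-D3(BJ)/def2-SVP in the gas phase, all energies are electronic; a barrier counts from the minimum at the reactant end of the path. Eight of ten barriers of the card lie between 44.6 kcal/mol and 47.2 kcal/mol; the median is 46.3 kcal/mol. As an estimate for a member left out, the median of the others has a mean absolute error of 0.8 kcal/mol; for 85% of the members it lies within two kcal/mol. The card's estimate for this reaction, made without it, comes to 46.3 kcal/mol. Calculated, the barrier is 46.3 kcal/mol. That lies inside the span of the card's middle eight tenths. The estimate came out exactly right, to the tenth; the card's mean error is 0.8 kcal/mol. At the saddle point, C8-C7: between 1.77 Å and 1.82 Å in eight of ten of the card's reactions, 1.79 Å by the card's estimate, 1.80 Å in the calculation; C6-O1: between 2.13 Å and 2.18 Å in eight of ten of the card's reactions, 2.16 Å by the card's estimate, 2.14 Å in the calculation. The saddle point is central, judged by how far the bond changes have come.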